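Notes on one step, to be read forward from the structures: `N#Cc1ccc([N:5]=[N+:8]=[N-:7])cc1.CO[C:2](C)=[CH2:9]>>CO[C@@:2]1(C)[N:7]=[N:8][N:5](c2ccc(C#N)cc2)[CH2:9]1`.

The forecaster's first thought was that a nucleophilic alkene should be meeting an electrophilic azide. The step drawn here, read from left to right, is a 1,3-dipolar cycloaddition of an azide to an alkene. Partner A is `N#Cc1ccc([N:5]=[N+:8]=[N-:7])cc1`, which bears N5, N7 and N8, and partner B is `[CH2:9]=[C:2](C)OC`, which bears C2 and C9.

Reading the drawing: C9 is the methylene end of the alkene, and C2 carries the methyl and the methoxy group. N5 carries the aryl ring, which also bears the cyano group, and N7 is the terminal nitrogen. N5-C9 and N7-C2 form, and a five-membered ring closes.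

The forecaster reasoned that the methoxy group pushes density onto C9, and that this would make C9 the nucleophilic end. It expected the N5-C9 contact to lead the transition state. Positive character should build on C2 as C9 approaches N5, and negative character should gather on N7. The forecaster thought that N7-C2 would form later because C2 carries both a methyl and a methoxy group and is the less nucleophilic carbon. N5-C9 would then be the shorter forming bond, and N7-C2 should be noticeably longer. The transition state was expected to be central, with one bond ahead of the other.

For the barrier, the forecaster reasoned that this alkene and the cyano-bearing azide should keep it down. Joining C9 to the less electrophilic nitrogen should push it up somewhat, and so should putting a new bond on the substituted carbon C2.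

Now to the calculation, where the path has a single stage. The optimised structure has N5-C9 at 2.15 Å at the transition state, and the forecast of 2.15 Å for N5-C9 is exactly the calculated value and counts as a hit. At the azide terminus the calculation places N7-C2 at 2.18 Å. The forecast of 2.50 Å for N7-C2 is 0.32 Å longer than the calculated value. The closed ring has N5-C9 at 1.46 Å at the product end of the path and N7-C2 at 1.50 Å.

Next, how far the bonds have come. By bond order is meant the Wiberg bond order in the IAO basis, by charge the IAO charge, at B3LYP-D3(BJ)/def2-SVP. The bond order of N5-C9 at the transition state, 0.33, and that of N7-C2, 0.32, are about the same. Along the azide chain and the alkene there are N5-N8 with a bond order of 1.37 at the transition state, N8-N7 with a bond order of 2.07 and C9-C2 with a bond order of 1.46. On average the two forming bonds stand at 34% of their change in bond order. The blind forecast that the transition state would be central does not hold: this is an early transition state.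

Charge between the partners comes next: partner A has taken up 0.17 e of charge at the transition state, and partner B has given up 0.17 e of charge at the transition state. On the orbitals of the separate partners, the gap from the HOMO of partner B to the LUMO of partner A at B3LYP-D3(BJ)/def2-SVP, 3.9 eV, is smaller than the gap from the HOMO of partner A to the LUMO of partner B at B3LYP-D3(BJ)/def2-SVP, 7.7 eV.

On to the energies. The setting, unless another is named: electronic energy, ωB97M-V/def2-TZVP//B3LYP-D3(BJ)/def2-SVP, the gas phase, with a barrier measured from the complex of the two partners. For the cost of reshaping the partners, the electronic distortion energy of partner A at B3LYP-D3(BJ)/def2-SVP in the gas phase, 23.9 kcal/mol, is larger than that of partner B, 12.8 kcal/mol. Against that cost stands an electronic interaction energy of -17.8 kcal/mol between the two distorted partners at the transition state at B3LYP-D3(BJ)/def2-SVP in the gas phase. Between the two ends of the path lies a -28.0 kcal/mol reaction energy in electronic energy between the minima at the two ends of the path at ωB97M-V/def2-TZVP//B3LYP-D3(BJ)/def2-SVP in the gas phase.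

Last comes the climb itself. Counted from the separated molecules, the calculation has a barrier that comes to 19.0 kcal/mol in electronic energy above the separated molecules at B3LYP-D3(BJ)/def2-SVP in the gas phase. Counted from the complex, the step has a barrier that comes to 27.4 kcal/mol in electronic energy above the complex of the two partners at ωB97M-V/def2-TZVP//B3LYP-D3(BJ)/def2-SVP in the gas phase. The blind forecast of 19.0 kcal/mol for the barrier in electronic energy above the complex of the two partners at ωB97M-V/def2-TZVP//B3LYP-D3(BJ)/def2-SVP in the gas phase lies 8.4 kcal/mol under the calculated value.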